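`C[C:6](C)([S@@+:9](c1ccc(Cl)cc1)[CH2-:1])[CH3:7]>>Clc1ccc([S:9][CH3:1])cc1.C[C:6](C)=[CH2:7]`

`C[C:6](C)([S@@+:9](c1ccc(C#N)cc1)[CH2-:1])[CH3:7]>>N#Cc1ccc([S:9][CH3:1])cc1.C[C:6](C)=[CH2:7]`

One class holds both reactions shown: taken from left to right as drawn, either one is an alpha',beta elimination of a free sulfonium ylide over five centres, the ylide carbon taking the beta hydrogen, giving an alkene and a sulfide.

A single group separates the two structures: the aryl ring on S9 carries a chlorine atom in the 4-chlorophenyl member and a cyano group in the 4-cyanophenyl member. In each, the left-hand side is one neutral molecule with formal charges of opposite sign on two neighbouring atoms: S9 is positive and bound to three carbons, namely a ring carbon, the methylene carbon C1, which bears the negative charge, and C6 of a tert-butyl group. C7 is one of the three methyl carbons on C6, and H7 is one of its hydrogens. The right-hand side of each reaction is two separate molecules: an aryl methyl sulfide, in which S9 is bound to the ring and to C1, and an alkene, which holds C6 and C7. The changes are the same in both reactions. The H7-C1 bond is new, and C1 is now a methyl carbon; the H7-C7 and C6-S9 bonds are gone; C7-C6 rises to a double bond; the formal charges on S9 and C1 are absent. The changed group stands on the ring carbon opposite the one bound to S9, on the left-hand side and in the sulfide on the right-hand side alike: it is on no atom whose bonds change and next to none, further off across the ring.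

Reactants and products keep their gas-phase structures, and the solvent model is applied to these in a single-point calculation; lower means further towards the negative; at 1.0 kcal/mol or less apart, two reaction energies are too close to call; a reaction energy is, for both members, the difference between the separate, relaxed molecules of the two sides, left-hand side subtracted from right-hand side; the four reaction energies are electronic energies, computed at B3LYP-D3(BJ)/def2-SVP.

In the gas phase the 4-chlorophenyl member shows a reaction energy of -32.9 kcal/mol, the 4-cyanophenyl member one of -34.2 kcal/mol; the 4-cyanophenyl member's reaction energy is the lower of the two, by 1.3 kcal/mol.

In a conductor-like polarizable continuum model of acetonitrile the reaction energy of the 4-chlorophenyl member is -33.5 kcal/mol and that of the 4-cyanophenyl member -35.0 kcal/mol; the 4-cyanophenyl member's reaction energy is the lower of the two, by 1.5 kcal/mol.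

On paper, the 4-cyanophenyl member's reaction forwards and the 4-chlorophenyl member's backwards add up to an exchange, whose energy is the 4-cyanophenyl member's reaction energy less the 4-chlorophenyl member's.

As the medium changes, the 4-chlorophenyl member's reaction energy shifts by -0.6 kcal/mol, the 4-cyanophenyl member's by -0.8 kcal/mol; with its sign, the difference is -1.3 kcal/mol before and -1.5 kcal/mol after the change, 0.2 kcal/mol apart.

For 45 counted pairs from 38 reactions of the class, a reaction energy shifts by 0.8 kcal/mol in the median, a difference by 0.5 kcal/mol (sizes only); eight in ten differences change by 1.0 kcal/mol at most; a lower member is named in the gas phase in 33 pairs; in the conductor-like model of acetonitrile that member stays lower in 32, gives way in none, and the call is too close in 1; this pair is one of the pairs counted for the class.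

For one more pair from the class, estimate the difference in the conductor-like model of acetonitrile by the one in the gas phase; eight times out of ten the two lie within 1.0 kcal/mol; the ranking is kept in 32 of 33 ranked pairs; single reaction energies are shifted more, but less than twice as much: 0.8 kcal/mol against 0.5 kcal/mol in the median; the counts compare one setting with the other and give no verdict on the continuum model.

In this pair the difference changes by 0.2 kcal/mol, within the rule's 1.0 kcal/mol; the ranking is the same both times: the 4-cyanophenyl member lies lower in the gas phase and in the conductor-like model of acetonitrile.

How often such an estimate holds was counted on some computed cases of the class; for further cases it may hold less often.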